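Bonds to make and break in `[H]/[N:6]=[CH:3]/[C:2](C)=[C:9]=[NH:1].C=[CH2:7]>>[H]/[N:1]=[C:9](\[C:2](C)=[CH:3]/[NH2:6])[CH:7]=C`: C9-C7 and N6-H7 form, C7-H7 breaks. In this step a carbon-carbon bond forms, a hydrogen-nitrogen bond forms, a carbon-hydrogen bond breaks, a carbon-carbon single bond becomes a double bond, a carbon-carbon double bond becomes a single bond and a carbon-nitrogen double bond becomes a single bond; the steps of its class, steps that start from two molecules, taken from a public data set and computed anew, all share this pattern of bonds between the same elements. In the steps of one class the same bonds change and the same ones share an atom; the members have at most 9 non-hydrogen atoms.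

One molecule is an open chain. N6 carries one hydrogen and a double bond to C3. C3 carries one hydrogen and a single bond to C2. C2 carries the methyl group and a double bond to C9. C9 carries no hydrogen and a second double bond, to N1, which carries one hydrogen. The other molecule is ethene, where C7 carries H7, one further hydrogen and a double bond to a methylene end. The new bond C9-C7 joins the two molecules, and H7 leaves C7 for N6. Along the chain, N6-C3 drops to a single bond, C2-C3 rises to a double bond and C9-C2 drops to a single bond. At the saddle point six of the seven named atoms form a ring, with N1 outside it. In the product C9 bears a vinyl group made of C7 and the methylene end, C3 bears an amino group whose nitrogen is N6, with the former H7 as its second hydrogen, and C7 bears one hydrogen.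

On geometries from B3LYP-D3(BJ)/def2-SVP throughout: electronic energies in the gas phase, with barriers from the separated molecules. From M06-2X/def2-TZVP to ωB97M-V/def2-TZVP this step's barrier goes from 41.0 kcal/mol to 41.2 kcal/mol: by +0.2 kcal/mol. Of its class 51 steps are computed alike: for them that move has a median of +0.7 kcal/mol, and eight of ten lie between -0.1 kcal/mol and +1.1 kcal/mol: this step lies inside that span. A median move of +0.7 kcal/mol is less than the scatter around it: the allowance counts for more than the median; for a next step computed alike expect the barrier at ωB97M-V/def2-TZVP within 0.8 kcal/mol of its barrier at M06-2X/def2-TZVP plus the class's median: the sum lay that near in eight of ten or more of the steps counted. With nothing added this step's barriers at M06-2X/def2-TZVP and at ωB97M-V/def2-TZVP lie 0.2 kcal/mol apart; with the median added the sum reads 41.7 kcal/mol and misses by 0.5 kcal/mol: within the allowance; here the barrier at M06-2X/def2-TZVP taken as it is lies nearer than the sum. This step is itself among the 51 steps counted.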